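In the reaction `C[CH2:5][C:9][N:1](C)C>>C/[CH:5]=[CH:9]/[N:1](C)C`, H5-C9 forms. In the same step H5-C5 breaks. As drawn, from left to right, this step is a 1,2-shift of hydrogen in a singlet carbene. The reactant `C[CH2:5][C:9][N:1](C)C` is an open chain of three carbon atoms that ends in a nitrogen atom, and it carries no ring and no formal charge. C9 is the carbene carbon: as drawn it has two bonds, one to C5 and one to N1, and it bears no hydrogen. N1 bears two methyl groups beside C9, which makes the end of the chain a dimethylamino group. C5 is a methylene carbon with four bonds as drawn: to a methyl group, to C9, to H5 and to one unnamed hydrogen. H5 is thus one of two hydrogens on the carbon next to the carbene centre, and the step takes it from C5 to C9. The reacting atoms are H5, C5 and C9, and the methyl group on C5 and the two methyl groups on N1 keep their bonds as drawn. Reactant and product are isomers, each with five carbon atoms, eleven hydrogen atoms and one nitrogen atom. In the product `C/[CH:5]=[CH:9]/[N:1](C)C`, an enamine, C5-C9 rises to a double bond; C5 now bears the methyl group and one hydrogen, C9 bears the former H5 and the dimethylamino group, and these two groups, methyl and dimethylamino, are drawn trans across the new double bond. Counted from the reactant at its lowest located minimum: electronic energies, gas phase, geometries from B3LYP-D3(BJ)/def2-SVP throughout. Between B3LYP-D3(BJ)/def2-SVP and B3LYP-D3(BJ)/def2-TZVP this step's barrier moves by +1.9 kcal/mol: from 28.2 kcal/mol to 30.1 kcal/mol. Eight of ten of the 117 steps of its class computed alike show a move between +0.3 kcal/mol and +1.8 kcal/mol, with a median of +1.0 kcal/mol: this step lies over the upper end of that span. What to allow for on a next step of this class computed alike: 0.8 kcal/mol around the barrier at B3LYP-D3(BJ)/def2-SVP with the class's median added, as in eight of ten or more of these steps. On this step itself 28.2 kcal/mol with the median added gives 29.2 kcal/mol, 0.9 kcal/mol from the 30.1 kcal/mol at B3LYP-D3(BJ)/def2-TZVP: outside that allowance; with nothing added the two barriers lie 1.9 kcal/mol apart; this step is one of the 117 steps counted.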